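Notes to self on this step, `CC[S:8][O:6][CH2:9][C:7]#[C:4]c1ccc(C#N)cc1>>CC[S@:8](=[O:6])[C:4](c1ccc(C#N)cc1)=[C:7]=[CH2:9]`: C4-S8 has to form and C9-O6 has to break.

The step drawn here, read from left to right, is a [2,3]-sigmatropic rearrangement of a propargylic sulfenate to an allenyl sulfoxide.

Reading the drawing: in the reactant, S8 carries the ethyl group and is joined to O6, O6 to the methylene carbon C9, and C9 to C7. C7 is tied to C4 by a triple bond, and C4 bears the aryl ring with its cyano group. In the product, S8 is attached to C4, and O6 is bonded to S8 and nothing else. O6-S8 rises to a double bond and so does C7-C9. C4-C7, triple on the left, is double on the right, which leaves C4, C7 and C9 as an allene. At the saddle point the reacting atoms form a ring of five atoms.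

The saddle point and the minima on both sides were optimised at B3LYP-D3(BJ)/def2-SVP, and every other level here is a single point on those geometries. What I want from these notes: how high is the barrier at each level, what separates reactant and product at each level, and how far does each number differ from the one at the level of the geometry? For what comes next, the level is B3LYP-D3(BJ)/def2-SVP in the gas phase, the energies are given in electronic energy and a barrier is counted from the reactant at its lowest located minimum, unless something else is named.

Start with the level of the geometry itself, where the step has a barrier of 19.9 kcal/mol at B3LYP-D3(BJ)/def2-SVP in the gas phase, in electronic energy, above the reactant at its lowest located minimum. The first single point gives a barrier of 22.2 kcal/mol at B3LYP/6-31G(d)//B3LYP-D3(BJ)/def2-SVP in the gas phase, in electronic energy, above the reactant at its lowest located minimum. Keeping that functional and taking the other basis set, the calculation arrives at a barrier of 24.1 kcal/mol at B3LYP/def2-SVP//B3LYP-D3(BJ)/def2-SVP in the gas phase, in electronic energy, above the reactant at its lowest located minimum. The remaining level, with another functional and another basis set, comes out with a barrier of 24.0 kcal/mol at M06-2X/6-311+G(d,p)//B3LYP-D3(BJ)/def2-SVP in the gas phase, in electronic energy, above the reactant at its lowest located minimum.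

Now the two ends of the step. The level of the geometry has a 5.2 kcal/mol reaction energy at B3LYP-D3(BJ)/def2-SVP in the gas phase, in electronic energy, between the reactant and the product, each at its lowest located minimum. Next in the same order comes a 6.4 kcal/mol reaction energy at B3LYP/6-31G(d)//B3LYP-D3(BJ)/def2-SVP in the gas phase, in electronic energy, between the reactant and the product, each at its lowest located minimum. The second single point has a 9.2 kcal/mol reaction energy at B3LYP/def2-SVP//B3LYP-D3(BJ)/def2-SVP in the gas phase, in electronic energy, between the reactant and the product, each at its lowest located minimum. The third has a 7.7 kcal/mol reaction energy at M06-2X/6-311+G(d,p)//B3LYP-D3(BJ)/def2-SVP in the gas phase, in electronic energy, between the reactant and the product, each at its lowest located minimum.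

Then the barrier at each single point against the level of the geometry, in the same order. For the first, from B3LYP-D3(BJ)/def2-SVP to B3LYP/6-31G(d)//B3LYP-D3(BJ)/def2-SVP the barrier, counted from the reactant at its lowest located minimum, rises by 2.3 kcal/mol; both barriers are in electronic energy in the gas phase. For the second, from B3LYP-D3(BJ)/def2-SVP to B3LYP/def2-SVP//B3LYP-D3(BJ)/def2-SVP the barrier, counted from the reactant at its lowest located minimum, rises by 4.2 kcal/mol; both barriers are in electronic energy in the gas phase. And for the third, from B3LYP-D3(BJ)/def2-SVP to M06-2X/6-311+G(d,p)//B3LYP-D3(BJ)/def2-SVP the barrier, counted from the reactant at its lowest located minimum, rises by 4.1 kcal/mol; both barriers are in electronic energy in the gas phase. Outside that comparison, ωB97M-V/def2-TZVP, which benchmarks usually find more accurate, gives this step a barrier of 19.1 kcal/mol and a reaction energy of -3.4 kcal/mol on the same geometries. In electronic energy the step is therefore downhill, not uphill.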